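Two bonds have to be made in `CC[C:3](C(=O)OC)=[N+:2]=[N-:8].CO[C:4]#[CH:5]>>CC[C@:3]1(C(=O)OC)[N:2]=[N:8][CH:5]=[C:4]1OC`: C3-C4 and N8-C5. No atom leaves either molecule; what gives way are multiple bonds. C3-N2 drops to a single bond, and C4-C5, a triple bond in the starting material, is a double bond in the ring. As drawn, from left to right, this step is a 1,3-dipolar cycloaddition of a diazo compound to an alkyne. C3 carries an ethyl group and the ester group, C4 carries the methoxy group and C5 keeps its hydrogen, and the drawn product is a five-membered ring of C3, N2, N8, C5 and C4.

At the saddle point the reacting atoms form a ring of five atoms, and the ester carbonyl on C3 is s-trans, with its oxygen on the side of its bond to C3 away from the double bond C3-N2. The saddle point and the minima on both sides were optimised at B3LYP-D3(BJ)/def2-SVP. Every other level here is a single point on those structures.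

A barrier in a paper always belongs to some level, and as a synthetic chemist I tend to skip that part. How high is this saddle point, then? And how far does the figure differ when the level is changed? The setting, unless another is named: electronic energy, B3LYP-D3(BJ)/def2-SVP, the gas phase; a barrier is measured from the separated molecules.

Three of the other levels share one basis set, and I take those first. First, with B3LYP-D3(BJ)/def2-SVP as the reference, B3LYP/6-31G(d)//B3LYP-D3(BJ)/def2-SVP gives a barrier, counted from the separated molecules, that is 6.1 kcal/mol higher, in electronic energy in the gas phase. Next, with B3LYP-D3(BJ)/def2-SVP as the reference, B3LYP-D3(BJ)/6-31G(d)//B3LYP-D3(BJ)/def2-SVP gives a barrier, counted from the separated molecules, that is 1.2 kcal/mol lower, in electronic energy in the gas phase. Third, with B3LYP-D3(BJ)/def2-SVP as the reference, M06-2X/6-31G(d)//B3LYP-D3(BJ)/def2-SVP gives a barrier, counted from the separated molecules, that is 1.7 kcal/mol higher, in electronic energy in the gas phase. The remaining two levels share another basis set. Of that pair, with B3LYP-D3(BJ)/def2-SVP as the reference, B3LYP-D3(BJ)/def2-TZVP//B3LYP-D3(BJ)/def2-SVP gives a barrier, counted from the separated molecules, that is 3.5 kcal/mol higher, in electronic energy in the gas phase. And for the second of them, with B3LYP-D3(BJ)/def2-SVP as the reference, PBE0-D3(BJ)/def2-TZVP//B3LYP-D3(BJ)/def2-SVP gives a barrier, counted from the separated molecules, that is 2.3 kcal/mol higher, in electronic energy in the gas phase.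

Now the figures themselves, in the same order. The geometry's own level gives a barrier of 12.8 kcal/mol above the separated molecules, in electronic energy at B3LYP-D3(BJ)/def2-SVP in the gas phase. The first single point gives a barrier of 18.9 kcal/mol above the separated molecules, in electronic energy at B3LYP/6-31G(d)//B3LYP-D3(BJ)/def2-SVP in the gas phase. The second has a barrier of 11.6 kcal/mol above the separated molecules, in electronic energy at B3LYP-D3(BJ)/6-31G(d)//B3LYP-D3(BJ)/def2-SVP in the gas phase. The third has a barrier of 14.5 kcal/mol above the separated molecules, in electronic energy at M06-2X/6-31G(d)//B3LYP-D3(BJ)/def2-SVP in the gas phase. On the other basis set, the first of the pair gives a barrier of 16.3 kcal/mol above the separated molecules, in electronic energy at B3LYP-D3(BJ)/def2-TZVP//B3LYP-D3(BJ)/def2-SVP in the gas phase. Its partner has a barrier of 15.1 kcal/mol above the separated molecules, in electronic energy at PBE0-D3(BJ)/def2-TZVP//B3LYP-D3(BJ)/def2-SVP in the gas phase.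

That leaves the energy of the whole step, the ring against the two starting molecules. What does each level give for it? For the reference there is a reaction energy of -56.1 kcal/mol between the separate, relaxed molecules of the two sides, in electronic energy at B3LYP-D3(BJ)/def2-SVP in the gas phase. The first single point gives a reaction energy of -51.7 kcal/mol between the separate, relaxed molecules of the two sides, in electronic energy at B3LYP/6-31G(d)//B3LYP-D3(BJ)/def2-SVP in the gas phase. The second has a reaction energy of -59.7 kcal/mol between the separate, relaxed molecules of the two sides, in electronic energy at B3LYP-D3(BJ)/6-31G(d)//B3LYP-D3(BJ)/def2-SVP in the gas phase. The third has a reaction energy of -61.7 kcal/mol between the separate, relaxed molecules of the two sides, in electronic energy at M06-2X/6-31G(d)//B3LYP-D3(BJ)/def2-SVP in the gas phase. On the other basis set, the first of the pair gives a reaction energy of -49.8 kcal/mol between the separate, relaxed molecules of the two sides, in electronic energy at B3LYP-D3(BJ)/def2-TZVP//B3LYP-D3(BJ)/def2-SVP in the gas phase. Its partner has a reaction energy of -59.7 kcal/mol between the separate, relaxed molecules of the two sides, in electronic energy at PBE0-D3(BJ)/def2-TZVP//B3LYP-D3(BJ)/def2-SVP in the gas phase.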